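Bonds to make and break, labels as drawn: `O=C(C(F)(F)F)[C:4](/[CH:7]=[CH:5]\[CH:6]=[CH2:10])=[C:1]=[O:9]>>O=C(C(F)(F)F)[C:4]1=[CH:7][CH:5]=[CH:6][CH2:10][C:1]1=[O:9]`.

As drawn, from left to right, this step is a six-electron ring closure of a dienylketene to a cyclohexa-2,4-dienone.

One bond forms, C1-C10, and no bond breaks. The reactant is an open chain. C1 is the carbonyl carbon of the ketene: it has two neighbours, C4 and O9, each joined to it by a double bond. C4 is the other ketene carbon. It bears the trifluoroacetyl group, a carbonyl carbon carrying a trifluoromethyl group, and it also bears the chain through C7. That chain runs C7, C5, C6, C10, with double bonds drawn at C7-C5 and C6-C10 and a single bond drawn at C5-C6. C7-C5 is drawn cis, with C4 and C6 on the same side of it. C10 is the methylene end of the chain and has no substituent; C7, C5 and C6 carry one hydrogen each. No hydrogen changes place in this step, and C10 has two at both ends of it.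

C1-C4 drops to a single bond. C4-C7 rises to a double bond. C7-C5 drops to a single bond. C5-C6 rises to a double bond. C6-C10 drops to a single bond. C1-O9 is drawn double on both sides. The trifluoroacetyl group stays on C4, and no bond inside it changes.

New in the product is a six-membered carbon ring of C1, C4, C7, C5, C6 and C10. C1 now has three neighbours, O9, C4 and C10, as a ring ketone carbon. C10 is now a ring methylene between C1 and C6. C4 now bears the trifluoroacetyl group on a ring double bond to C7.

Counted from the reactant at its lowest located minimum: electronic energies, gas phase, geometries from B3LYP-D3(BJ)/def2-SVP throughout.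

The barrier of this step: 13.6 kcal/mol at M06-2X/def2-TZVP; 13.2 kcal/mol at ωB97M-V/def2-TZVP; the move, -0.4 kcal/mol.

Its class, 66 steps computed alike, has a median of -0.7 kcal/mol for that change, with eight of ten from -1.1 kcal/mol to -0.5 kcal/mol: this step lies over the upper end of that span.

The barrier at M06-2X/def2-TZVP with the class's median added came within 0.4 kcal/mol of the barrier at ωB97M-V/def2-TZVP in eight of ten or more of these steps: allow for as much on a next step of the class.

This step's own sum, 12.9 kcal/mol, misses its barrier at ωB97M-V/def2-TZVP by 0.3 kcal/mol: within the allowance; the allowance is the longer of the span's two sides, so a step beyond the span's nearer end can still lie within the allowance; taken as it is, the barrier at M06-2X/def2-TZVP misses that at ωB97M-V/def2-TZVP by 0.4 kcal/mol; this step is itself among the 66 steps counted.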